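The same two molecules start both paths: the alkyne `N#C[C:7]#[CH:4]` and the sulfur compound `C[S:3][OH:6]`, in which S3 carries a methyl group and O6, and O6 carries H6. The alkyne has two carbons to offer. C7 bears the cyano group, and C4 is the terminal carbon with a hydrogen of its own. Sulfur can go to either of them, and H6 then goes to the other. What differs between the paths is which carbon takes which atom.

One way is drawn as `N#C[C:7]#[CH:4].C[S:3][OH:6]>>C[S@:3]([C:7](C#N)=[CH2:4])=[O:6]`. Here C7-S3 forms, C4-H6 forms and O6-H6 breaks, and the product is `[CH2:4]=[C:7](C#N)[S@@:3](C)=[O:6]`. C7 ends up with the cyano group and the sulfur on it, and C4 ends up as a methylene end with two hydrogens.

The other way is drawn as `N#C[C:7]#[CH:4].C[S:3][OH:6]>>C[S@@:3](/[CH:4]=[CH:7]/C#N)=[O:6]`. Here C4-S3 forms, C7-H6 forms and O6-H6 breaks, and the product is `C[S@:3](=[O:6])/[CH:4]=[CH:7]/C#N`. C4 and C7 each end up with one hydrogen, and the sulfur and the cyano group stand on different carbons.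

In each case two bonds form and one breaks, all in the same step. On both sides the triple bond between the two alkyne carbons becomes a double bond as drawn, and the sulfur-oxygen bond becomes a double bond as drawn. The cyano group and the methyl group stay as they are in both drawings. From here on, the way that puts sulfur on the cyano-bearing carbon is the sulfur at more substituted carbon path, and the way that puts it on the terminal carbon is the sulfur at less substituted carbon path.

Two questions are open. How high is the barrier on each path? And how do the bonds and the charges stand at each transition state? By bond order is meant the Wiberg bond order in the IAO basis, by charge the IAO charge, at B3LYP-D3(BJ)/def2-SVP.

Start with the path that sends sulfur to C7. The three forming and breaking bonds have made 37% of their change in bond order on average at the transition state of the sulfur at more substituted carbon path. Now the path that sends sulfur to C4. The three forming and breaking bonds have made 32% of their change in bond order on average at the transition state of the sulfur at less substituted carbon path.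

Next come the energies of the two paths, and energies are given in electronic energy at ωB97M-V/def2-TZVP//B3LYP-D3(BJ)/def2-SVP in the gas phase and a barrier is counted from the separated molecules, unless something else is named. In the calculation, from the sulfur at less substituted carbon path to the sulfur at more substituted carbon path the barrier in electronic energy above the separated molecules at ωB97M-V/def2-TZVP//B3LYP-D3(BJ)/def2-SVP in the gas phase goes up by 2.5 kcal/mol, from 8.6 kcal/mol to 11.1 kcal/mol. On these two barriers, the sulfur at less substituted carbon path is favoured over the sulfur at more substituted carbon path, of the paths computed.

What sets the two transition states apart? A good place to begin is how evenly the bonds change on each path. The synchronicity at the transition state of the sulfur at less substituted carbon path, 0.68, is smaller than that at the transition state of the sulfur at more substituted carbon path, 0.91. Where do the two bonds to H6 stand? At the transition state of the sulfur at more substituted carbon path, O6-H6 and C4-H6 are about equally far along, and at the transition state of the sulfur at less substituted carbon path, O6-H6 and C7-H6 are about equally far along. And the new bond to sulfur on the path to C4? C4-S3 is further along than C7-H6 at the transition state of the sulfur at less substituted carbon path, and at the transition state of the sulfur at less substituted carbon path, O6-H6 is less advanced than C4-S3.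

Then the atoms, with sulfur to begin with. The charge on S3 at the transition state of the sulfur at more substituted carbon path, 0.65 e, is more negative than that at the transition state of the sulfur at less substituted carbon path, 0.68 e. For the oxygen, the charge on O6 at the transition state of the sulfur at less substituted carbon path, -0.64 e, and that at the transition state of the sulfur at more substituted carbon path, -0.64 e, are about the same. At the hydrogen that moves, the charge on H6 at the transition state of the sulfur at more substituted carbon path, 0.27 e, is more negative than that at the transition state of the sulfur at less substituted carbon path, 0.30 e. On the alkyne carbons, the optimised structure on the path to C7 has C4 with a charge of -0.28 e at the transition state of the sulfur at more substituted carbon path beside C7 with a charge of -0.08 e. The path to C4 has C7 with a charge of -0.22 e at the transition state of the sulfur at less substituted carbon path beside C4 with a charge of -0.18 e.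

Where on the way from start to product do these structures stand? The transition state is early in both paths. And what of the two products? The reaction energy in electronic energy between the separate, relaxed molecules of the two sides at ωB97M-V/def2-TZVP//B3LYP-D3(BJ)/def2-SVP in the gas phase on the sulfur at less substituted carbon path, -33.7 kcal/mol, and that on the sulfur at more substituted carbon path, -33.4 kcal/mol, are about the same. One last comparison of the barriers remains: the barrier in electronic energy above the separated molecules at B3LYP-D3(BJ)/def2-SVP in the gas phase on the sulfur at less substituted carbon path, 4.6 kcal/mol, and that on the sulfur at more substituted carbon path, 5.1 kcal/mol, are about the same.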